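How does this rearrangement change its bonds, and how do I read its barrier?

Take the step as drawn: `C[C@@H:8]([OH:1])[C@@H:4]1O[CH2:3]1>>C[C@@H:8]1[CH2:3]O[C@H:4]1[OH:1]`. A class here gathers steps in which the same bonds change; in this step a carbon-carbon bond forms, a carbon-oxygen bond forms, a carbon-carbon bond breaks and a carbon-oxygen bond breaks; its fellow members are steps that start from one molecule, from two public data sets, recomputed here. The sorting looks at the changing bonds and at which of them share an atom, at nothing beyond in the molecule; the members hold up to 10 non-hydrogen atoms.

Look at what sits at the reacting atoms. The reactant is an epoxide, and its ring carbon C4 carries one hydrogen and a side chain of two carbons. The inner carbon of that chain, C8, is bonded to C4 and bears the hydroxyl oxygen O1, a methyl group and one hydrogen. The other ring carbon, C3, is a methylene end, bonded to C4 and to the ring oxygen. Four bonds change between these atoms. C8-O1 breaks and O1-C4 forms, which moves the hydroxyl group from C8 onto C4. C4-C3 breaks, which opens the three-membered ring, and C8-C3 forms, which ties the methylene end to C8. At the saddle point the reacting atoms form a ring of four atoms. New in the product is a four-membered ring of C8, C3, the ring oxygen and C4, in which C4 now bears O1 and the ring oxygen, C3 bears C8 and the ring oxygen, and C8 bears the methyl group with no oxygen left on it.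

One level throughout, B3LYP-D3(BJ)/def2-SVP, gas phase, geometries and harmonic frequencies included; in this class one molecule passes through the saddle point; each barrier is taken from the minimum at the reactant end of the path. Zero-point energy is what a molecule's vibrations keep at absolute zero; a barrier takes in its change from starting point to saddle point. With zero-point energy the barrier of this step reads 90.3 kcal/mol, in electronic energy 94.3 kcal/mol: they differ by the correction, -4.0 kcal/mol. In the 92 steps counted for this class the median correction is -4.3 kcal/mol, four in five from -5.2 kcal/mol to -3.1 kcal/mol; this step's correction lies inside that range. With only the electronic barrier of a further step in hand: take off 4.3 kcal/mol, keep 1.2 kcal/mol as margin; at least four of five counted steps lay inside. Here: 90.0 kcal/mol with the median correction, 90.3 kcal/mol by the calculation: 0.3 kcal/mol apart, inside the margin.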